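`CCC[C:8]#[N+:1][S-:3].c1ccc([C:6]#[CH:2])nc1`

Notes for later, the propyl and pyridine case. On one partner, C8 carries a propyl chain; C8 is triple-bonded to N1, N1 is bonded to S3, and S3 is the end atom of the chain. On the other partner, C6 carries a pyridine ring, attached through the ring carbon next to the ring nitrogen, and C2, at the other end of the triple bond, carries one hydrogen.

So the two molecules are these. `CCC[C:8]#[N+:1][S-:3]` is a nitrile sulfide, drawn with a formal positive charge on N1 and a formal negative charge on S3. `c1ccc([C:6]#[CH:2])nc1` is a terminal alkyne, with C6 and C2 as its triple-bonded carbons. The whole reaction, with the reacting atoms labelled, is `CCC[C:8]#[N+:1][S-:3].c1ccc([C:6]#[CH:2])nc1>>CCC[c:8]1[n:1][s:3][cH:2][c:6]1-c1ccccn1`.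

Here is what happens at those atoms. C8-C6 forms, joining the propyl-bearing carbon to the pyridine-bearing carbon, and in the same step S3-C2 forms, joining the sulfur end to the hydrogen-bearing alkyne carbon. Two bonds form and none breaks as drawn. C8-N1 and C6-C2, both drawn as triple bonds in the reactants, are ring bonds in the product.

The product is `CCC[c:8]1[n:1][s:3][cH:2][c:6]1-c1ccccn1`, an isothiazole. Its ring has five members: one sulfur, one nitrogen and three carbons. Going round it, the order is S3, N1, C8, C6, C2, and back to S3. The propyl chain stays on C8 and the pyridine ring stays on C6, so the two groups sit on neighbouring ring atoms. C2 keeps its hydrogen and is bonded to S3. The pyridine ring is unchanged as drawn, and its nitrogen stays outside the new ring with no new bond.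

For this reaction's class there is a card, counted over 59 reactions that we computed ourselves; as drawn, each is a 1,3-dipolar cycloaddition of a nitrile sulfide to an alkyne, and each has a path that joins its two ends; all of them are computed here along the path that bonds the substituted carbon of the alkyne to the carbon end of the dipole, and vary in the group on the nitrile sulfide's carbon and in the group on the triple bond. Energies are electronic energies at ωB97M-V/def2-TZVP//B3LYP-D3(BJ)/def2-SVP in the gas phase; a barrier counts from the separated molecules. From 5.0 kcal/mol to 13.3 kcal/mol run the middle eight tenths of the card's barriers; the median of all is 6.8 kcal/mol. Tried on its own members, each left out in turn, the median of the others misses the calculated barrier by 3.2 kcal/mol on the mean; 37% of these estimates lie within two kcal/mol. This reaction's own estimate, made without it, is 6.8 kcal/mol. The calculation gives a barrier of 7.6 kcal/mol. This barrier lies inside the span in which eight of ten of the card's barriers lie. The estimate came out 0.8 kcal/mol too low, a miss smaller than the card's mean error of 3.2 kcal/mol. At the saddle point, for C8-C6 eight of ten of the card's reactions have 2.31 Å to 2.45 Å, the card estimates 2.40 Å, and the calculation gives 2.40 Å; for S3-C2 eight of ten of the card's reactions have 2.55 Å to 2.75 Å, the card estimates 2.65 Å, and the calculation gives 2.57 Å. As judged by how far its bonds have changed, the saddle point is early.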